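Bonds to settle in `COC(=O)[C:6]1=[CH:7][C@H:4]2[C@H](C)[C@@H](CO)[C@@H:3]1[O:1][C:8]2=O>>COC(=O)[C:6]1=[CH:3][C@H](CO)[C@@H](C)[CH:4]=[CH:7]1.O=[C:8]=[O:1]`: C4-C8 and C3-O1 both break, and no bond forms between atoms that were apart. The reactant has a six-membered carbon ring made of C3, C6, C7, C4 and two further carbons, with a lactone link across it: C3 carries O1, O1 is joined to the carbonyl carbon C8, and C8 is joined to C4. C6 and C7 share the one double bond of the ring. C6 carries a methyl ester group, and C3, C4 and C7 each bear one hydrogen. The two remaining ring carbons stand between C3 and C4: the one next to C3 carries a hydroxymethyl group, the one next to C4 a methyl group. C8 leaves with O1 and its carbonyl oxygen as carbon dioxide, and O1-C8 rises to a double bond. In the ring, C7-C6 drops to a single bond, and C4-C7 and C6-C3 each rise to a double bond. The new ring is a six-membered diene: C3 now bears no oxygen, C4 no carbonyl carbon, and the double bonds at these two atoms meet at the single bond C7-C6.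

A card (the numbers of one class's reactions, counted together) of this reaction's class rests on 30 reactions that we have computed ourselves; each is, as drawn, a retro-Diels-Alder loss of carbon dioxide from the bicyclic adduct of a 2-pyrone and an alkene; these reactions all start from the adduct of 2-pyrone, methyl 2-pyrone-3-carboxylate or methyl 2-pyrone-5-carboxylate, and an alkene that bears two or three groups on its double bond. Electronic energies throughout, at ωB97M-V/def2-TZVP//B3LYP-D3(BJ)/def2-SVP in the gas phase; barriers are measured from the minimum at the reactant end of the path. 38.5 kcal/mol is the card's median barrier, and 37.2 kcal/mol to 40.1 kcal/mol holds eight of ten of its barriers. How far the median of the others carries as an estimate, the members show: left out in turn and given it, they are missed by 1.2 kcal/mol on the mean; for 93% of them it lies within two kcal/mol. The estimate for this reaction is 38.4 kcal/mol: the median of the members beside it. Computed for this reaction itself, the barrier is 39.1 kcal/mol. Against the card's middle eight tenths this barrier lies inside the span. The estimate came out 0.7 kcal/mol too low, a miss smaller than the card's mean error of 1.2 kcal/mol. At the saddle point, C4-C8: between 1.77 Å and 1.85 Å in eight of ten of the card's reactions, 1.81 Å by the card's estimate, 1.83 Å in the calculation; C3-O1: between 2.11 Å and 2.23 Å in eight of ten of the card's reactions, 2.17 Å by the card's estimate, 2.15 Å in the calculation.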